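On seeing `C(O)(=O)c1cc2c(cc1)c(c(n2CC(=O)N1CCC(N(C)C)CC1)[C:2]#[CH:7])C1CCCCC1.O(C)c1ccc([N:1]=[N+:4]=[N-:3])cc1>>c1(ccc2c(c1)n(CC(N1CCC(CC1)N(C)C)=O)c(c2C1CCCCC1)-[c:2]1[n:3][n:4][n:1](-c2ccc(OC)cc2)[cH:7]1)C(=O)O`, the forecaster thought the main cost would be distortion. It reasoned that the azide would have to bend away from linearity, and that the alkyne would have to bend at both carbons before orbital overlap paid back. The forecaster saw the structures, the bonds that change, the method and the questions, but no number.

Read left to right, the step is a cycloaddition of an azide to a terminal alkyne that gives the 1,4-triazole.

Which atoms meet? In the substrate, C2 is bonded to a carbon of the indole and C7 bears the terminal hydrogen. The next indole carbon carries a cyclohexyl group, and the indole nitrogen carries a side arm. In the anisyl azide, N1 is bonded to the aromatic ring, N4 is the central nitrogen and N3 the terminal one. C7-N1 forms, and C2-N3 forms.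

What should the barrier be? The forecaster expected the anisyl group to raise the azide's donor orbitals slightly. It reasoned that the indole would narrow the orbital gap somewhat, and that both effects should help a little. Against this, the forecaster reasoned that the bound partners would lose some of their contact at the ordered transition state. The cyclohexyl group and the side arm should also add some cost around C2. The forecaster weighed these effects and named one figure.

What should the two forming bonds look like? The forecaster expected them to differ in length. It reasoned that N1 could approach C7 closely because C7 carries only hydrogen. The forecaster expected C2-N3 to be the longer bond because it judged C2 hindered and conjugated with the indole.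

Now for the calculation. Behind both energies and geometries stands the neural network potential OrbMol v2. The potential was built to copy ωB97M-V with def2-TZVPD. Energies and geometries both carry a correction from a small network taught on like steps at the potential's target DFT level. The zero is the two partners' complex, in gas-phase electronic energy.

How large is the barrier? The computation finds an activation barrier of 24.5 kcal/mol. The blind forecast of 23.0 kcal/mol for the barrier was 1.5 kcal/mol too low. The barrier counts from one conformer and arrangement of the partners, and a lower one may exist.

What does the step as a whole deliver? It has an energy change of -64.4 kcal/mol between the two end minima.

What do the bonds look like at the transition state? The charges and the Wiberg bond orders were taken from GFN2-xTB. The two forming bonds show a bond order of 0.29 for C7-N1 in the transition structure and a bond order of 0.25 for C2-N3. The bonds of the alkyne and the azide stand at a bond order of 2.50 for C7-C2, a bond order of 1.41 for N1-N4 and a bond order of 2.11 for N4-N3.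

What are the lengths of the new bonds? The triazole ring of the product has C7-N1 of length 1.35 Å at the path's end and a C2-N3 distance of 1.36 Å at the path's end.

How long are they at the transition state? The computed structure has C7-N1 measuring 2.07 Å in the transition structure. The guess of 2.09 Å for C7-N1 lay 0.02 Å too long. For the bond at the indole-bearing carbon, the same structure has C2-N3 measuring 2.18 Å in the transition state. The forecast of 2.25 Å for C2-N3 came out 0.07 Å too long.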